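`O=C1CCCN1c1cccc([C@@H]2C[C@H]2[C:8]([N:3]2[CH2:5][CH2:1][N:4]([CH:2]3CCC3)[CH2:6][CH2:7]2)=[O:9])c1`

This molecule is a string of rings. A pyrrolidinone is joined through its nitrogen to a benzene ring, and the benzene carries a cyclopropane meta to that nitrogen. The cyclopropane holds the carbonyl C8, which links it to N3 of a piperazine, and the opposite nitrogen, N4, carries a cyclobutane through C2. Here it is: `O=C1CCCN1c1cccc([C@@H]2C[C@H]2[C:8]([N:3]2[CH2:5][CH2:1][N:4]([CH:2]3CCC3)[CH2:6][CH2:7]2)=[O:9])c1`

The moving part is the whole piperazine ring, C5-C1-N4-C6-C7-N3. The step is a piperazine ring moving out of its chair. Watch N3, which bears the carbonyl C8, and N4, which bears C2. Both geometries and energies were produced by OrbMol v2, a neural network potential.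

The forecaster, given only the drawing and the motion, began from the two different nitrogens, taking N3 as almost flat with its lone pair delocalised into the amide and N4 as a pyramidal amine. That flat N3 already eased one end of the chair, the forecaster reasoned, leaving less torsional strain to force through the twist and putting the barrier somewhat below that of a saturated carbocycle. Shorter carbon-nitrogen bonds and the eclipsing around C5-C1 and C6-C7 still had to be paid for in the half-chair-like transition region, while inversion at N4 was judged cheap and unable to set the barrier. The forecaster kept the C8 unit roughly coplanar with C5 and C7 throughout, with the amide conjugated and the strain between the carbonyl oxygen and the neighbouring ring methylene changing little. The cyclobutyl group was expected to move to a pseudo-equatorial site in a twist form, with only mild extra contact and no clash across the ring with the amide. The cyclopropane, aryl and lactam parts were set aside as distant spectators, adding at most small extra attractions. On these grounds the forecaster settled on a twist-boat as the end point.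

The potential was built to copy ωB97M-V/def2-TZVPD. In the chair, C2 on N4 is equatorial. The ring sets out as a chair and ends as a boat-like form. The total of the bond angles around N3 is about 360° in the chair, 360° at the saddle and about 360° in the boat-like form. The total of the bond angles around N4 reads 331° at the saddle point, against about 335° in the chair and about 335° in the boat-like form. At the transition state the tilt about C8-N3, counted from flat, comes to about 0°. Counting starts at the first minimum, in gas-phase electronic energy. The computation yields a climb of 7.0 kcal/mol to the saddle point. A single initial conformer stands behind the barrier. The guess of 9.8 kcal/mol for the barrier came out 2.8 kcal/mol too high. The second minimum sits 5.1 kcal/mol above the first. On the end minus the start the forecaster named 5.2 kcal/mol, which is 0.1 kcal/mol too high. The boat-like form sits behind a return barrier of 1.9 kcal/mol. Other ways out of this chair, and the other chair, were not computed.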